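On the board we have a ketone with a boryl group on its alpha carbon and a propyl chain on the other side of the carbonyl: `CCC[C:3](=[O:1])[CH2:2][B:5]1OCCCO1>>CCC[C:3]([O:1][B:5]1OCCCO1)=[CH2:2]`. C3 is the carbonyl carbon, and it bears O1, the propyl chain and C2. C2 is a methylene carbon and carries B5. The ring in both structures has six members, two of them oxygens. On the right of the arrow B5 sits on O1, and a double bond joins C2 and C3. So B5-O1 forms and B5-C2 breaks, while C2-C3 rises to a double bond and C3-O1 drops to a single bond.

The step drawn here, read from left to right, is a 1,3-shift of boron from carbon to oxygen in an alpha-boryl ketone.

What would we expect from these structures alone? The forecaster reasoned that O1 would donate a lone pair into the empty orbital on B5. It pictured B5, C2, C3 and O1 as a cyclic arrangement that should pass over one transition state with no intermediate. The forecaster argued that the lone pair could reach boron at long range, so B5-O1 should change before B5-C2. The forecaster expected the two ring oxygens to weaken boron as an acceptor and to raise the barrier. It reasoned that the new boron-oxygen bond would be stronger than the boron-carbon bond lost, and that this should pull the transition state toward the reactant side. It reasoned that the stretching of the carbon-boron bond would keep the transition state near the middle.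

Now we walk the path, and we fix our terms at the outset: unless something else is named, an energy here is an electronic energy at B3LYP-D3(BJ)/def2-SVP in the gas phase and a barrier is counted from the minimum at the reactant end of the path. A second convention: by bond order is meant the Wiberg bond order in the IAO basis.

Take B5 with its neighbours O1 and C2: once 24% of the stretch of the path in which the bonds change lies behind, the electronic energy at B3LYP-D3(BJ)/def2-SVP in the gas phase has come to 22.4 kcal/mol above the minimum at the reactant end of the path; B5-O1 measures 1.96 Å (bond order 0.31), B5-C2 measures 1.63 Å (0.85).

Where does the transition state lie? The transition state lies at 51% of the stretch of the path in which the bonds change. The blind forecast that the transition state would be central holds: the two forming and breaking bonds have made 49% of their change in bond order at the transition state, on average: by that measure (under 40% early, over 60% late) it is central; where it lies on the way, in per cent of the stretch, is another measure.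

Do B5-O1 and B5-C2 change together or one after the other? B5-O1 has made half of its change by 43% of the stretch of the path in which the bonds change, and B5-C2 has made half of its change by 56% of that stretch. As for the sequence of these two bonds, the blind forecast that B5-O1 would change before B5-C2 along the path has the numbers leaning in its favour: they put B5-O1 ahead, though not by enough on every measure for a firm call.

On the shape of the path: the forecast that the path would run in one stage holds: the path has a single stage.

How high is the saddle point? In the calculation, the climb comes out as a 25.2 kcal/mol barrier in electronic energy above the minimum at the reactant end of the path at ωB97M-V/def2-TZVP//B3LYP-D3(BJ)/def2-SVP in the gas phase. The path's own profile has a 26.7 kcal/mol barrier in electronic energy above the minimum at the reactant end of the path at B3LYP-D3(BJ)/def2-SVP in the gas phase. The blind forecast of 18.0 kcal/mol for the barrier in electronic energy above the minimum at the reactant end of the path at B3LYP-D3(BJ)/def2-SVP in the gas phase came out 8.7 kcal/mol too low.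

We turn again to B5-O1 and B5-C2 on the far side of the saddle point: once 75% of the stretch of the path in which the bonds change lies behind, the electronic energy at B3LYP-D3(BJ)/def2-SVP in the gas phase has come to 5.2 kcal/mol above the minimum at the reactant end of the path; B5-O1 measures 1.41 Å (bond order 0.92), B5-C2 measures 2.33 Å (0.07).

At 75% of that stretch the path is not yet at its end: the energy there lies 15.5 kcal/mol above the minimum at the product end of the path. The step as a whole has a -10.3 kcal/mol reaction energy in electronic energy between the minima at the two ends of the path at B3LYP-D3(BJ)/def2-SVP in the gas phase.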